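`NC(O)[CH2:6][O:4][C-:1]=[NH2+:5]`

Two bonds have to be made, C1-H6 and C6-C1, and one has to go: C6-H6 breaks. That is what the drawn structures demand, and it is worth checking against them. The reactant is `NC(O)[CH2:6][O:4][C-:1]=[NH2+:5]`. In it C1 bears a formal negative charge, is drawn with a double bond to the positively charged N5, and is linked through O4 to C6, which carries H6. The product is `NC(O)[CH:6]1[CH:1]([NH2:5])[O:4]1`. There C1, C6 and O4 make a three-membered ring as drawn, the former H6 stands on C1, and N5 is a plain amino group with no formal charge left on either atom. The whole change reads `NC(O)[CH2:6][O:4][C-:1]=[NH2+:5]>>NC(O)[CH:6]1[CH:1]([NH2:5])[O:4]1`.

What is left open by the drawings? A good deal. How high is the barrier? Where on the path does the transition state lie? Does H6 leave C6 in the same stage in which the ring closes, or is there a halt in between? And at the top, how far has each of the three bonds come?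

None of this can be discussed until the terms are fixed. For the bonds, by bond order is meant the Wiberg bond order in the IAO basis. For the energies, barriers are counted from the minimum at the reactant end of the path; unless something else is named they are given in electronic energy, in the gas phase, at B3LYP-D3(BJ)/def2-SVP.

Now to the reactant end of the path. What has to be known there is where H6 stands relative to its two carbon atoms, and what separates C6 from C1. In the calculation, 3% into the stretch of the path in which the bonds change, the electronic energy at B3LYP-D3(BJ)/def2-SVP in the gas phase stands at 21.7 kcal/mol above the minimum at the reactant end of the path; C1-H6 is 2.00 Å long (bond order 0.04), C6-C1 is 2.10 Å long (0.09), C6-H6 is 1.10 Å long (0.89).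

The next thing to ask is whether the path has any resting place on its way. According to the computed profile, the path runs in one stage. That leaves a single top to locate, and the transition state comes at 43% of the stretch of the path in which the bonds change. A position on the path is one measure; the state of the bonds is another, and judged by how far the bond changes have come, the transition state is central.

How do the three bonds compare at that top? The hydrogen atom is held between two carbon atoms there, and for this pair C6-H6 and C1-H6 are about equally far along at the transition state. Against the ring closure, C6-H6 is further along than C6-C1 at the transition state.

A sceptic wants to see the molecule just beyond the top as well. What to look at is again H6, now with an eye on which carbon atom holds it, and the distance across the closing ring. The optimised path shows that 49% into the stretch of the path in which the bonds change, the electronic energy at B3LYP-D3(BJ)/def2-SVP in the gas phase stands at 46.0 kcal/mol above the minimum at the reactant end of the path; C1-H6 is 1.20 Å long (bond order 0.71), C6-C1 is 1.93 Å long (0.54), C6-H6 is 1.62 Å long (0.19).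

There remains the height of the top itself, the number on which everything else depends. The path's own level yields a barrier of 47.6 kcal/mol in electronic energy above the minimum at the reactant end of the path at B3LYP-D3(BJ)/def2-SVP in the gas phase. One method alone is thin evidence for an energy, and a second one on the same geometries returns a barrier of 52.3 kcal/mol in electronic energy above the minimum at the reactant end of the path at ωB97M-V/def2-TZVP//B3LYP-D3(BJ)/def2-SVP in the gas phase.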